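How high is the barrier of the step `CC(C)(C)[C:5]#[N+:9][CH2-:6].Br[C:3]#[CH:1]>>CC(C)(C)[C:5]1=[N:9][CH2:6][C:3](Br)=[CH:1]1`, how long are its two forming bonds at the transition state, and what does that transition state look like?

The forecaster pictured the methylene carbon C6 as the nucleophilic end of the dipole and the nitrile carbon C5 as its electrophilic end, which is probably mistaken, since in a nitrile ylide like this one the nucleophilic end is usually the nitrile carbon. As drawn, from left to right, this step is a 1,3-dipolar cycloaddition of a nitrile ylide to an alkyne. Partner A is `[CH2-:6][N+:9]#[C:5]C(C)(C)C`, which bears C5, C6 and N9, and partner B is `[CH:1]#[C:3]Br`, which bears C1 and C3.

The drawn structures fix the atoms. In partner A, N9 stands between C5 and C6, and C5 carries the tert-butyl group. In partner B, C3 carries the bromine, C1 carries a hydrogen, and the two carbons share a triple bond. The two bonds that form are C5-C1 and C6-C3. The product holds a five-membered ring, with a double bond between the two carbons that came from partner B, and the C5-N9 triple bond has become a double bond.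

The forecaster argued that the bromine should make the empty orbital of the alkyne largest at C3. The forecaster reasoned that C6 would therefore attack C3. It expected C6-C3 to be the shorter forming bond at the transition state and C5-C1 to stay longer. The forecaster assumed that the tert-butyl group would add some drag on the C5 side without changing the order of bond formation. For the energy, the forecaster reasoned that partner A should bend toward the reacting shape at small cost and that partner B should still react readily. The forecaster concluded that the barrier should be low. Both forming bonds were expected to be still long relative to their final lengths. The forecaster inferred from this that the transition state should be early.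

Now the optimised geometry. The saddle point has C5-C1 measuring 2.55 Å at the transition state. The forecast of 2.55 Å for C5-C1 came out exactly right, which counts as a hit. The second new bond appears in the same structure as C6-C3 measuring 2.52 Å. The forecast of 2.25 Å for C6-C3 came out 0.27 Å too short. At the other end of the path the ring is closed, with C5-C1 measuring 1.48 Å at the product end of the path and C6-C3 measuring 1.50 Å.

How far have the bonds come at the saddle point? Charges are IAO charges and bond orders are Wiberg bond orders in the IAO basis, at B3LYP-D3(BJ)/def2-SVP. The calculation shows C5-C1 with a bond order of 0.18 at the transition state and C6-C3 with a bond order of 0.18. Inside the two partners the same structure has C1-C3 with a bond order of 2.66 and C6-N9 with a bond order of 1.48. C5-C1 has covered 15% of the way to its product bond order, and C6-C3 has covered 18% of the way to its product bond order. The two forming bonds have made 16% of their change in bond order on average. The blind forecast that the transition state would be early holds: the transition state is early. At the transition state, C6-C3 and C5-C1 are about equally far along. Along the path the bonds change in one stage.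

The next matter is the electron flow between the partners. Partner A has given up 0.15 e of charge at the transition state, and partner B has taken up 0.15 e of charge at the transition state. The nitrile carbon starts with a charge of -0.08 e on C5 at the reactant end of the path and arrives at a charge of 0.03 e on C5 at the transition state. The methylene carbon starts with a charge of -0.28 e on C6 at the reactant end of the path and arrives at a charge of -0.25 e on C6 at the transition state.

The frontier orbitals of the separate partners belong beside this flow. The relevant pair consists of the HOMO of partner A at -5.3 eV at B3LYP-D3(BJ)/def2-SVP and the LUMO of partner B at 0.0 eV at B3LYP-D3(BJ)/def2-SVP. The gap from the HOMO of partner A to the LUMO of partner B at B3LYP-D3(BJ)/def2-SVP, 5.3 eV, is smaller than the gap from the HOMO of partner B to the LUMO of partner A at B3LYP-D3(BJ)/def2-SVP, 7.3 eV.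

That leaves the energies of the step. For these, the setting, unless another is named: enthalpy, ωB97M-V/def2-TZVP//B3LYP-D3(BJ)/def2-SVP, the gas phase, with a barrier measured from the separated molecules. The whole step comes with a -100.1 kcal/mol reaction energy in enthalpy between the separate, relaxed molecules of the two sides at ωB97M-V/def2-TZVP//B3LYP-D3(BJ)/def2-SVP in the gas phase.

The climb to the saddle point can be split into a price and a return. The price for the first molecule is 7.2 kcal/mol of electronic energy to distort partner A into its transition-state shape at B3LYP-D3(BJ)/def2-SVP in the gas phase. The second molecule needs 7.2 kcal/mol of electronic energy to distort partner B into its transition-state shape at B3LYP-D3(BJ)/def2-SVP in the gas phase. The return is an electronic interaction energy of -10.5 kcal/mol between the two distorted partners at the transition state at B3LYP-D3(BJ)/def2-SVP in the gas phase. The 7.2 kcal/mol of electronic energy to distort partner A, the 7.2 kcal/mol of electronic energy to distort partner B and the electronic interaction energy of -10.5 kcal/mol between them add up to the barrier of 3.9 kcal/mol in electronic energy above the separated molecules at B3LYP-D3(BJ)/def2-SVP in the gas phase.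

The barrier named in the opening question comes out as a barrier of 6.7 kcal/mol in enthalpy above the separated molecules at ωB97M-V/def2-TZVP//B3LYP-D3(BJ)/def2-SVP in the gas phase. The blind forecast of 9.0 kcal/mol for the barrier in enthalpy above the separated molecules at ωB97M-V/def2-TZVP//B3LYP-D3(BJ)/def2-SVP in the gas phase came out 2.3 kcal/mol too high.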